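`c1cc(-c2ncco2)c[c:3]([N+:2]#[C-:1])c1`

This case concerns a benzene ring with two substituents. Ring carbon C3 carries the isocyano group, attached through N2, with C1 as the terminal atom. As drawn, N2 bears the formal positive charge, C1 bears the formal negative charge, and a triple bond joins them. Both ring positions flanking C3 carry hydrogen. The other substituent is an oxazole, a five-membered ring of three carbons, one nitrogen and one oxygen, attached to the benzene ring through the carbon that lies between its two heteroatoms. A single ring carbon bearing hydrogen separates its point of attachment from C3, so the two substituents stand meta to each other.

The reaction as drawn is `c1cc(-c2ncco2)c[c:3]([N+:2]#[C-:1])c1>>c1cc(-c2ncco2)c[c:3]([C:1]#[N:2])c1`. Reactant and product are isomers, and reading the two sides against each other locates the change. On the left, C3 is bound to nitrogen; on the right, it is bound to carbon. N2 has two neighbours on the left, C3 and C1, and one on the right, C1. C1 has one neighbour on the left, N2, and two on the right, N2 and C3. The chain C3, N2, C1 thus becomes the chain C3, C1, N2, and the isocyano group has become a cyano group on the same ring position. A triple bond is drawn within the group on both sides, and the formal charges of the reactant are absent from the product. The step therefore has one bond that forms and one that breaks.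

What does it cost to pass between these two structures?

Each number in a solvent rests on single points at the gas-phase geometries, in electronic energy at B3LYP-D3(BJ)/def2-SVP, and is set against the gas phase; the barrier is counted from the minimum at the reactant end of the path; up to 0.5 kcal/mol counts as about the same.

In the calculation, this step has a barrier of 42.2 kcal/mol in the gas phase.

The oxazole is drawn unchanged on both sides of the step.

The conductor-like model raises the barrier by 0.4 kcal/mol in acetonitrile and raises it by 0.3 kcal/mol in toluene: both count as about the same as in the gas phase.

The benzene ring keeps all six of its carbons on both sides as well.

SMD lowers the barrier by 0.3 kcal/mol in acetonitrile and lowers it by 0.2 kcal/mol in toluene: both count as about the same as in the gas phase.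

For acetonitrile SMD leaves the barrier 0.7 kcal/mol below the conductor-like model's, the larger of the two gaps between the models.

By charge is meant the IAO charge.

The labelled atoms are C3, the benzene ring carbon bearing the group, and N2 and C1, the nitrogen and the terminal carbon of the isocyano group as drawn; at them, C3-C1 forms and C3-N2 breaks.

Signs aside, the labelled atoms bear about as much charge at the transition state as at the reactant end of the path.

Of every 100 steps computed alike whose labelled atoms bear about as much charge, signs aside, at the transition state, acetonitrile in the conductor-like model lowers the barrier in 51, leaves it about the same in 33 and raises it in 16: this step is one of the 33 with about the same barrier; in SMD acetonitrile leaves this step's barrier about the same.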